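I start from the drawing: `N#Cc1ccc([N:6]=[N+:1]=[N-:4])cc1.O=C(C(F)(F)F)[CH:8]=[CH2:7]>>N#Cc1ccc([N:6]2[N:1]=[N:4][C@@H:8](C(=O)C(F)(F)F)[CH2:7]2)cc1`.

The forecaster thought the azide would act as the electron-rich side through its terminal nitrogens. It reasoned that the alkene would be the electron-poor side, strongly activated by the trifluoromethyl ketone group.

The step drawn here, read from left to right, is a 1,3-dipolar cycloaddition of an azide to an alkene.

Partner A is `N#Cc1ccc([N:6]=[N+:1]=[N-:4])cc1`, which bears N1, N4 and N6, and partner B is `[CH2:7]=[CH:8]C(=O)C(F)(F)F`, which bears C7 and C8.

I stop here and read the atoms off the drawing. N6 carries the aryl ring, and that ring bears a cyano group. N1 is the central nitrogen of the azide. N4 is its terminal nitrogen. C7 is the methylene end of the alkene. C8 carries the carbonyl group, and the carbonyl carbon carries the trifluoromethyl group. Two bonds form: N6-C7 and N4-C8. N6-N1 drops to a single bond. C7-C8 drops to a single bond. The ring closed in the product has five atoms: N6, N1, N4, C8 and C7. C8 becomes a stereocentre. I commit to that list and go back to the forecast.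

The forecaster thought the cyano group would lower the donor ability of the azide somewhat. It expected an imperfect pairing, but it judged that the ketone group should keep the step fairly accessible. That judgement gave it a guess for the barrier. The forecaster reasoned that C7 would be the alkene carbon most depleted by the conjugated carbonyl. It reasoned that N6 would be the azide nitrogen best able to donate. The forecaster concluded that the N6-C7 bond should be the more advanced one at the transition state. It expected N4-C8 to lag behind. It guessed a length for each of the two forming bonds. The forecaster judged that these lengths would place the transition state in the central region between reactant and product.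

Now I turn to the calculation, and I take the shape of the path to begin with. The path has a single stage. The saddle point is s-cis: the carbonyl oxygen stands on the same side of its bond to C8 as the double bond C7-C8.

I want the geometry before any energy, one bond at a time. The optimised structure has N6-C7 at 2.02 Å at the transition state. The forecast of 2.15 Å for N6-C7 is 0.13 Å longer than the calculated value and counts as a hit.

The other new bond comes next. Here the calculation has N4-C8 at 2.27 Å. The forecast of 2.35 Å for N4-C8 is 0.08 Å longer than the calculated value and counts as a hit.

I need a yardstick for those two distances. I take N6-C7 at 1.46 Å at the product end of the path and N4-C8 at 1.50 Å.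

Lengths alone leave me short of a measure of progress, so I go to bond orders. The charges are IAO charges and the bond orders are of Wiberg's kind, in the IAO basis, at B3LYP-D3(BJ)/def2-SVP. The new bonds carry a bond order of 0.40 for N6-C7 at the transition state and a bond order of 0.29 for N4-C8. The bonds of the two partners carry a bond order of 1.38 for N6-N1, a bond order of 1.47 for C7-C8 and a bond order of 2.15 for N1-N4.

How far have the new bonds come? N6-C7 stands at 42% of its change in bond order, and N4-C8 stands at 30% of its change in bond order. The two forming bonds have made 36% of their change in bond order on average. For the pair I also note a synchronicity of 0.84 at the transition state. Where does the saddle point stand on the path as a whole? The blind forecast that the transition state would be central does not hold: the saddle point is early.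

The frontier orbitals are my next stop. I write down the HOMO of partner A at -6.9 eV at B3LYP-D3(BJ)/def2-SVP and the LUMO of partner B at -2.7 eV at B3LYP-D3(BJ)/def2-SVP. The opposite pairing uses the HOMO of partner B at -7.9 eV at B3LYP-D3(BJ)/def2-SVP and the LUMO of partner A at -2.1 eV at B3LYP-D3(BJ)/def2-SVP. The gap from the HOMO of partner A to the LUMO of partner B at B3LYP-D3(BJ)/def2-SVP, 4.3 eV, is smaller than the gap from the HOMO of partner B to the LUMO of partner A at B3LYP-D3(BJ)/def2-SVP, 5.8 eV.

I check the charge next. Partner A has given up 0.04 e of charge at the transition state, and partner B has taken up 0.04 e of charge at the transition state.

Only now do I let energies in, and I fix the convention for them. The setting, unless another is named: free energy (harmonic, 1 M), ωB97M-V/def2-TZVP//B3LYP-D3(BJ)/def2-SVP, the gas phase, with a barrier measured from the complex of the two partners.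

What does it cost to bend the two molecules into their saddle-point shapes? The electronic distortion energy of partner B at B3LYP-D3(BJ)/def2-SVP in the gas phase, 6.3 kcal/mol, is smaller than that of partner A, 18.5 kcal/mol.

Then I ask what the distorted pair gets back. The answer is an electronic interaction energy of -15.7 kcal/mol between the two distorted partners at the transition state at B3LYP-D3(BJ)/def2-SVP in the gas phase.

Where does the path end? It ends with a reaction energy of -16.1 kcal/mol at ωB97M-V/def2-TZVP//B3LYP-D3(BJ)/def2-SVP in the gas phase, in free energy (harmonic, 1 M), between the minima at the two ends of the path.

One question remains, and it is the height of the climb. A reference figure comes from the geometry level: a 9.2 kcal/mol barrier at B3LYP-D3(BJ)/def2-SVP in the gas phase, in electronic energy, above the separated molecules.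

Then I take the figure I came for, a 22.3 kcal/mol barrier at ωB97M-V/def2-TZVP//B3LYP-D3(BJ)/def2-SVP in the gas phase, in free energy (harmonic, 1 M), above the complex of the two partners. The blind forecast of 23.0 kcal/mol for the barrier in free energy (harmonic, 1 M) above the complex of the two partners at ωB97M-V/def2-TZVP//B3LYP-D3(BJ)/def2-SVP in the gas phase lies 0.7 kcal/mol over the calculated value and counts as a hit.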